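In `[O-:3]/[S+:2]=[CH:1]/C1CC1`, C1 carries one hydrogen and a cyclopropyl group and is joined by a double bond to S2, which in turn holds O3. As drawn, the cyclopropyl group stands trans to O3 across that double bond; S2 bears a formal positive charge and O3 a formal negative one. In `[CH:6]#[C:5]C(F)(F)F`, a triple bond joins C5 and C6: C5 carries a trifluoromethyl group and C6 carries one hydrogen. With labels on the reacting atoms, the reaction is `C1CC1/[CH:1]=[S+:2]/[O-:3].FC(F)(F)[C:5]#[CH:6]>>FC(F)(F)[C:5]1=[CH:6][C@@H:1](C2CC2)[S:2][O:3]1`. The chain of three atoms C1, S2 and O3 meets the triple bond with both of its ends. C1 bonds to the hydrogen-bearing C6, and O3 bonds to C5, the carbon with the trifluoromethyl group: C1-C6 forms and O3-C5 forms in the same step. In that step, C1-S2 drops to a single bond and C6-C5 drops to a double bond. The reacting atoms C1, S2, O3, C5 and C6 form a ring of five atoms at the transition state.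

The product is `FC(F)(F)[C:5]1=[CH:6][C@@H:1](C2CC2)[S:2][O:3]1`, and its ring has five atoms, running O3, S2, C1, C6, C5 and back to O3. Sulfur and oxygen remain neighbours in this ring, and the formal charges drawn on them in the reactant are gone. The one carbon-carbon double bond of the ring lies between C5 and C6. The trifluoromethyl group stays on C5, which now also holds O3, and the hydrogen stays on C6. C1 keeps its hydrogen and its cyclopropyl group, whose three-membered ring is unchanged; bonded also to S2 and C6, this carbon is a stereocentre in the drawn product.

This reaction's class has a card, which rests on 44 reactions of our own computing; each is, as drawn, a 1,3-dipolar cycloaddition of a sulfine (a thiocarbonyl oxide) to an alkyne, and has a path that joins its two ends; all of them are computed here along the path that bonds the substituted carbon of the alkyne to the oxygen end of the dipole, and vary in the group trans to the oxygen on the thiocarbonyl S-oxide's hydrogen-bearing carbon and in the group on the triple bond. At ωB97M-V/def2-TZVP//B3LYP-D3(BJ)/def2-SVP in the gas phase, all energies are electronic; a barrier counts from the separated molecules. Eight of ten barriers of the card lie between 15.9 kcal/mol and 20.4 kcal/mol; the median is 17.9 kcal/mol. As an estimate for a member left out, the median of the others has a mean absolute error of 1.3 kcal/mol; for 75% of the members it lies within two kcal/mol. This reaction's own estimate, made without it, is 17.9 kcal/mol. Its calculated barrier is 18.9 kcal/mol. Among the card's barriers this one lies inside the span that holds eight of ten. The estimate came out 1.0 kcal/mol too low, a miss about as large as the card's mean error of 1.3 kcal/mol. At the saddle point, C1-C6: between 2.06 Å and 2.24 Å in eight of ten of the card's reactions, 2.09 Å by the card's estimate, 2.27 Å in the calculation; O3-C5: between 2.13 Å and 2.42 Å in eight of ten of the card's reactions, 2.36 Å by the card's estimate, 2.09 Å in the calculation. As judged by how far its bonds have changed, the saddle point is early.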